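`C/[C:2](=[CH:5]/[C:6](CC#N)=[O:4])[O:7][Si:1](C)(C)C`

On the left of the arrow a trimethylsilyl group sits on O7, and O7 sits on C2, which also carries a methyl group: `C/[C:2](=[CH:5]/[C:6](CC#N)=[O:4])[O:7][Si:1](C)(C)C>>C[C:2](/[CH:5]=[C:6](/CC#N)[O:4][Si:1](C)(C)C)=[O:7]`. The step drawn here, read from left to right, is a 1,5-shift of a silyl group between the two oxygens of a silyl enol ether of a 1,3-dicarbonyl compound.

In the reactant, C2 holds the methyl group, O7 and a double bond to C5. C5 carries one hydrogen and links C2 to C6. C6 is a ketone carbon, double-bonded to O4, and it carries a cyanomethyl group, a methylene that holds the cyano group. O4 is bonded to C6 alone. Si1 holds three methyl groups and O7. Read along the chain, the reacting atoms run O7, C2, C5, C6, O4, with Si1 on the O7 end. The two ends of that chain differ, with methyl on C2 and cyanomethyl on C6, so the two sides of the arrow are different molecules.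

Six bonds change. O4-Si1 forms and O7-Si1 breaks. The other four lie along the chain and change order: C6-C5 rises to a double bond, C2-O7 rises to a double bond, O4-C6 drops to a single bond and C5-C2 drops to a single bond. The methyl groups, the hydrogen on C5, the methylene and the cyano group keep their bonds. The product `C[C:2](=[O:7])/[CH:5]=[C:6](/CC#N)[O:4][Si:1](C)(C)C` is a ketone at C2 and a silyl enol ether at C6, with the methyl group on the carbonyl end and the cyanomethyl group on the silylated end.

Barriers from the reactant at its lowest located minimum, in electronic energy, in the gas phase, on geometries optimised at B3LYP-D3(BJ)/def2-SVP. The barrier of this step: 12.1 kcal/mol at B3LYP-D3(BJ)/def2-SVP; 14.4 kcal/mol at B3LYP-D3(BJ)/def2-TZVP; the move, +2.3 kcal/mol. Its class, 49 steps computed alike, has a median of +0.8 kcal/mol for that change, with eight of ten from +0.2 kcal/mol to +1.5 kcal/mol: this step lies over the upper end of that span. For a next step of this class computed alike: add the class's median to the barrier at B3LYP-D3(BJ)/def2-SVP and allow for 0.7 kcal/mol: so near the sum came to the barrier at B3LYP-D3(BJ)/def2-TZVP in eight of ten or more of these steps. This step's own sum, 12.9 kcal/mol, misses its barrier at B3LYP-D3(BJ)/def2-TZVP by 1.5 kcal/mol: more than the allowance.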